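Question: how high is the barrier for the addition of `O=CC(F)(F)F` to `COC(=O)C1=CC=CC1`, and what does that figure depend on?

Read the structures as drawn. In `COC(=O)[C:3]1=[CH:8][CH:1]=[CH:7]C1` the ester group stands on C3, one end of the chain C3, C8, C1, C7 inside a five-membered ring. In `FC(F)(F)[CH:4]=[O:9]` the trifluoromethyl group stands on C4, which is doubly bonded to O9. Two bonds form, C7-C4 and C3-O9. C1-C8 rises to a double bond, while C7-C1, C8-C3 and C4-O9 each drop to a single bond. The reacting atoms form a ring of six atoms at the transition state, which is endo, and the product is `COC(=O)[C@]12C=C[C@H](C1)[C@@H](C(F)(F)F)O2`.

The forecaster reasoned that the trifluoromethyl group makes C4 a good acceptor. It reasoned that the ester group on C3 draws electron density from the diene and so deactivates it toward such a partner. Against this, the forecaster thought that the ring keeps the diene ends close, so that a barrier in the middle range for cycloadditions should result. For the reaction energy, the forecaster argued that trading two pi bonds for two sigma bonds should release energy, but that the strong carbonyl pi bond would reduce the release.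

A convention comes before any energy: what follows is electronic energy at ωB97M-V/def2-TZVP on geometries from B3LYP-D3(BJ)/def2-SVP in the gas phase wherever nothing else is named, with each barrier counted from the separated molecules. For the saddle point the calculation gives a barrier in electronic energy above the separated molecules at ωB97M-V/def2-TZVP//B3LYP-D3(BJ)/def2-SVP in the gas phase that comes to 13.4 kcal/mol. On the height of the climb, the blind forecast of 17.0 kcal/mol for the barrier in electronic energy above the separated molecules at ωB97M-V/def2-TZVP//B3LYP-D3(BJ)/def2-SVP in the gas phase lies 3.6 kcal/mol over the calculated value. From reactants to product there is a reaction energy in electronic energy between the separate, relaxed molecules of the two sides at ωB97M-V/def2-TZVP//B3LYP-D3(BJ)/def2-SVP in the gas phase that comes to -14.6 kcal/mol. The blind forecast of -22.0 kcal/mol for the reaction energy in electronic energy between the separate, relaxed molecules of the two sides at ωB97M-V/def2-TZVP//B3LYP-D3(BJ)/def2-SVP in the gas phase lies 7.4 kcal/mol under the calculated value.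

Now the level of theory: keeping the structures of the saddle point and of the minima on both sides as B3LYP-D3(BJ)/def2-SVP gave them, the barrier in electronic energy above the separated molecules in the gas phase is 9.5 kcal/mol at B3LYP-D3(BJ)/def2-SVP, 16.3 kcal/mol at B3LYP/6-31G(d), 12.5 kcal/mol at M06-2X/6-311+G(d,p) and 13.4 kcal/mol at ωB97M-V/def2-TZVP. Against the geometry's own level, in electronic energy in the gas phase, the change from B3LYP-D3(BJ)/def2-SVP to B3LYP/6-31G(d)//B3LYP-D3(BJ)/def2-SVP raises the barrier, counted from the separated molecules, by 6.9 kcal/mol. Likewise, in electronic energy in the gas phase, the change from B3LYP-D3(BJ)/def2-SVP to M06-2X/6-311+G(d,p)//B3LYP-D3(BJ)/def2-SVP raises the barrier, counted from the separated molecules, by 3.0 kcal/mol.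

The medium comes next. Going from the gas phase to a conductor-like polarizable continuum model of toluene at B3LYP-D3(BJ)/def2-SVP, in electronic energy, moves the barrier, counted from the separated molecules, by 0.1 kcal/mol, which counts as about the same. Going from the gas phase to the SMD (solvation model based on density) continuum model of toluene at B3LYP-D3(BJ)/def2-SVP, in electronic energy, moves the barrier, counted from the separated molecules, by 0.4 kcal/mol, which counts as about the same. For the other solvent, going from the gas phase to a conductor-like polarizable continuum model of acetonitrile at B3LYP-D3(BJ)/def2-SVP, in electronic energy, moves the barrier, counted from the separated molecules, by 0.4 kcal/mol, which counts as about the same. Going from the gas phase to the SMD (solvation model based on density) continuum model of acetonitrile at B3LYP-D3(BJ)/def2-SVP, in electronic energy, moves the barrier, counted from the separated molecules, by 0.3 kcal/mol, which counts as about the same.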